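Question: given `COC/C(C)=[N:4]\[OH:5]>>COC[C+](C)[NH:4][O-:5]`, how high is the barrier, how long are the two changing bonds at the saddle point, and what does the transition state look like?

The forecaster thought at once of a hydrogen shift inside one molecule, between two neighbouring heteroatoms. As drawn, H5 sits on O5 in the reactant `COC/C(C)=[N:4]\[OH:5]` and on N4 in the product `COC[C+](C)[NH:4][O-:5]`. N4-H5 forms and O5-H5 breaks. N4 and O5 are bonded to each other on both sides of the equation, so the reacting atoms make a ring of three at the saddle point.

The forecaster reasoned that H5 would have to bridge N4 and O5 while the two heavy atoms stay bonded. It reasoned that sharp angles would be forced on both heavy atoms, and that the lone pair on nitrogen would be badly placed to receive the hydrogen. With no second molecule to help, the forecaster expected a costly shift. The forecaster judged that the methyl and methoxymethyl groups on the carbon next to N4 would change next to nothing. The forecaster held that the product would be the poorer tautomer, so it expected a saddle point resembling the product. Both partial bonds should then be stretched beyond normal length, with the new bond expected to be the shorter of the two.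

Now the calculation, geometry before energy. O5-H5 is the bond present in the reactant, and the calculation gives an O5-H5 distance of 0.96 Å in the reactant as the data set optimised it. For the saddle point it gives lengths of 1.12 Å for N4-H5 and 1.28 Å for O5-H5 at the transition state. The bond made in the product is N4-H5, for which the calculation gives an N4-H5 distance of 1.03 Å in the product as the data set optimised it. The saddle point carries a single imaginary frequency of 1950i cm-1.

A word on terms: by bond order is meant the Wiberg bond order in the IAO basis, by charge the IAO charge, at B3LYP-D3(BJ)/def2-SVP on the data set's geometries. On how far each bond has come, the calculation gives this much: N4-H5 has made 64% of its change in bond order at the transition state, and O5-H5 has made 72% of its change in bond order. For the pair as a whole, the two forming and breaking bonds have made 68% of their change in bond order on average. The calculation also gives a synchronicity of 0.94 at the transition state.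

The energies need a convention: barriers are counted from the reactant as the data set optimised it; unless something else is named they are given in electronic energy, in the gas phase, at ωB97X-D3/def2-TZVP. The energies at ωB97X-D3/def2-TZVP are those of the data set of Grambow, Pattanaik and Green; the set checked that the motion of the imaginary mode fits the bonds that change and reports no path followed down from the saddle point; bond orders, charges and any energy named at B3LYP-D3(BJ)/def2-SVP are ours, on the data set's geometries. For the forward step the calculation gives a 55.4 kcal/mol barrier in electronic energy at ωB97X-D3/def2-TZVP in the gas phase (above the reactant as the data set optimised it). Between the two sides it gives a reaction energy of 9.7 kcal/mol in electronic energy at ωB97X-D3/def2-TZVP in the gas phase (between the two sides as the data set optimised them). For the back reaction it gives a reverse barrier of 45.7 kcal/mol in electronic energy at ωB97X-D3/def2-TZVP in the gas phase (above the product as the data set optimised it).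

The verdicts follow, item by item. On the barrier: the blind forecast of 58.0 kcal/mol for the barrier in electronic energy at ωB97X-D3/def2-TZVP in the gas phase (above the reactant as the data set optimised it) came out 2.6 kcal/mol too high. On the bond that forms: the blind forecast of 1.26 Å for N4-H5 at the transition state came out 0.14 Å too long, which counts as a hit. On the bond that breaks: the forecast of 1.29 Å for O5-H5 came out 0.01 Å too long, which counts as a hit. On the look of the saddle point: the blind forecast that the transition state would be late holds: the transition state is late.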